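Start with the ring in which the bonds change: at the saddle point of `C[S@:7](=[O:3])[S:6][CH2:1]c1cc(F)cc(F)c1>>C[S:7][OH:3].Fc1cc(F)cc([CH:1]=[S:6])c1`, the reacting atoms C1, S6, S7, O3 and H1 form a ring of five atoms. The step drawn here, read from left to right, is a syn elimination of a thiosulfinate over five centres, giving a thiocarbonyl compound and a sulfenic acid. Read the left side with me. S7 carries a methyl group and O3, and S7 is joined to S6; S6 is joined to C1, and C1 carries H1 and the difluorophenyl ring. What changes in the drawing? H1-O3 forms. H1-C1 breaks, and so does S6-S7. C1-S6 rises to a double bond and S7-O3 drops to a single bond. On the right you find two molecules: one holds S7, O3 and H1, the other holds C1 and S6.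

How high is the saddle point above the reactant, and how far does that number differ from level to level? What does the reaction energy come to at each level? The saddle point and the minima on both sides were optimised at B3LYP-D3(BJ)/def2-SVP, and every other level you meet here is a single point on those geometries. The level is B3LYP-D3(BJ)/def2-SVP in the gas phase and the energies are given in electronic energy, unless something else is named; a barrier is counted from the reactant at its lowest located minimum.

Begin at the geometry's own level. There the step has a barrier of 14.9 kcal/mol in electronic energy above the reactant at its lowest located minimum at B3LYP-D3(BJ)/def2-SVP in the gas phase. Beside that barrier stands a reaction energy in electronic energy between the separate, relaxed molecules of the two sides at B3LYP-D3(BJ)/def2-SVP in the gas phase that comes to 14.1 kcal/mol.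

Now change the basis set alone. What do you get? The step has a barrier of 21.8 kcal/mol in electronic energy above the reactant at its lowest located minimum at B3LYP-D3(BJ)/def2-TZVP//B3LYP-D3(BJ)/def2-SVP in the gas phase, with a reaction energy in electronic energy between the separate, relaxed molecules of the two sides at B3LYP-D3(BJ)/def2-TZVP//B3LYP-D3(BJ)/def2-SVP in the gas phase that comes to 21.0 kcal/mol. In electronic energy in the gas phase, the change from B3LYP-D3(BJ)/def2-SVP to B3LYP-D3(BJ)/def2-TZVP//B3LYP-D3(BJ)/def2-SVP raises the barrier, counted from the reactant at its lowest located minimum, by 6.9 kcal/mol.

Next, change the functional and return to the basis set you started with. The calculation now yields a barrier of 14.6 kcal/mol in electronic energy above the reactant at its lowest located minimum at PBE0-D3(BJ)/def2-SVP//B3LYP-D3(BJ)/def2-SVP in the gas phase, with a reaction energy in electronic energy between the separate, relaxed molecules of the two sides at PBE0-D3(BJ)/def2-SVP//B3LYP-D3(BJ)/def2-SVP in the gas phase that comes to 16.9 kcal/mol. In electronic energy in the gas phase, the change from B3LYP-D3(BJ)/def2-SVP to PBE0-D3(BJ)/def2-SVP//B3LYP-D3(BJ)/def2-SVP moves the barrier, counted from the reactant at its lowest located minimum, by 0.3 kcal/mol, which counts as about the same.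

Keep that functional and change the basis set once more. This time you read a barrier of 21.4 kcal/mol in electronic energy above the reactant at its lowest located minimum at PBE0-D3(BJ)/def2-TZVP//B3LYP-D3(BJ)/def2-SVP in the gas phase, with a reaction energy in electronic energy between the separate, relaxed molecules of the two sides at PBE0-D3(BJ)/def2-TZVP//B3LYP-D3(BJ)/def2-SVP in the gas phase that comes to 24.5 kcal/mol. In electronic energy in the gas phase, the change from B3LYP-D3(BJ)/def2-SVP to PBE0-D3(BJ)/def2-TZVP//B3LYP-D3(BJ)/def2-SVP raises the barrier, counted from the reactant at its lowest located minimum, by 6.5 kcal/mol.

A third functional remains, and again you take the starting basis set. Here the step has a barrier of 18.2 kcal/mol in electronic energy above the reactant at its lowest located minimum at ωB97X-D/def2-SVP//B3LYP-D3(BJ)/def2-SVP in the gas phase, with a reaction energy in electronic energy between the separate, relaxed molecules of the two sides at ωB97X-D/def2-SVP//B3LYP-D3(BJ)/def2-SVP in the gas phase that comes to 12.1 kcal/mol. In electronic energy in the gas phase, the change from B3LYP-D3(BJ)/def2-SVP to ωB97X-D/def2-SVP//B3LYP-D3(BJ)/def2-SVP raises the barrier, counted from the reactant at its lowest located minimum, by 3.3 kcal/mol.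

Keep this functional for the last level, and give it a basis set you have met nowhere yet. What stands there? You find a barrier of 21.5 kcal/mol in electronic energy above the reactant at its lowest located minimum at ωB97X-D/6-311+G(d,p)//B3LYP-D3(BJ)/def2-SVP in the gas phase, with a reaction energy in electronic energy between the separate, relaxed molecules of the two sides at ωB97X-D/6-311+G(d,p)//B3LYP-D3(BJ)/def2-SVP in the gas phase that comes to 11.4 kcal/mol. In electronic energy in the gas phase, the change from B3LYP-D3(BJ)/def2-SVP to ωB97X-D/6-311+G(d,p)//B3LYP-D3(BJ)/def2-SVP raises the barrier, counted from the reactant at its lowest located minimum, by 6.6 kcal/mol. Outside that comparison, ωB97M-V/def2-TZVP, which benchmarks usually find more accurate, gives this step a barrier of 25.0 kcal/mol and a reaction energy of +19.8 kcal/mol on the same geometries.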